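A student asks: what happens along `CO[C@:3]12[CH:6]=[CH:2][C@H:8]([C:4](=O)[O:11]1)[C:9](C(F)(F)F)=[CH:7]2>>CO[c:3]1[cH:6][cH:2][cH:8][c:9](C(F)(F)F)[cH:7]1.O=[C:4]=[O:11]`, and how high is the barrier?

That is a good question, and we can begin with the drawing alone. C3 carries a methoxy group and is bonded to O11. C8 carries one hydrogen and is bonded to C4, and its neighbour C9 bears the trifluoromethyl group. C9-C7 is drawn as a double bond, and so is C2-C6. C4 and O11 make up the bridge between C8 and C3, and C4 also holds a carbonyl oxygen. Two bonds must break, C8-C4 and C3-O11. O11-C4 then rises to a double bond in the carbon dioxide on the right of the arrow. As drawn, from left to right, this step is a retro-Diels-Alder loss of carbon dioxide from the bicyclic adduct of a 2-pyrone and an alkyne.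

Here is what one would expect from these groups alone. The forecaster reasoned that positive character would build on C3 as C3-O11 stretched, and that the methoxy oxygen would donate into it. The forecaster argued that negative charge left on C8 would be delocalized and pulled by the trifluoromethyl group. The forecaster concluded that C3-O11 should change before C8-C4. It reasoned that the carbon-carbon bond should then follow in a single stage through one transition state. The forecaster judged that the step would release a great deal of energy, so the transition state should be early. It guessed a height for the barrier from the same structures.

Now to the calculation. Unless something else is named, an energy here is an electronic energy at B3LYP-D3(BJ)/def2-SVP in the gas phase, and a barrier is counted from the minimum at the reactant end of the path. The bond orders are of Wiberg's kind, in the IAO basis.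

Keep your eye on C8-C4 and C3-O11. 5% into the stretch of the path in which the bonds change, the electronic energy at B3LYP-D3(BJ)/def2-SVP in the gas phase stands at 2.8 kcal/mol above the minimum at the reactant end of the path; C8-C4 is 1.57 Å long (bond order 0.87), C3-O11 is 1.61 Å long (0.72).

Where does the transition state lie? The transition state comes at 32% of the stretch of the path in which the bonds change. Regarding that position, the blind forecast that the transition state would be early holds: judged by how far the bond changes have come at the transition state, 34% on average (under 40% early, over 60% late), the transition state is early; the per cent of the stretch says where it lies on the way, which is another measure.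

Do the two bonds change together or one after the other? The blind forecast that C3-O11 would change before C8-C4 along the path holds: along the path C3-O11 changes before C8-C4. C3-O11 is half changed at 32% of the stretch of the path in which the bonds change, and C8-C4 is half changed at 56% of that stretch. At the transition state, C3-O11 is further along than C8-C4. On the form of the path, the blind forecast that the path would run in one stage holds: along the path the bonds change in one stage.

How high is the climb? It comes out as a barrier of 11.6 kcal/mol in electronic energy above the minimum at the reactant end of the path at ωB97M-V/def2-TZVP//B3LYP-D3(BJ)/def2-SVP in the gas phase. Beside it stands a barrier of 7.2 kcal/mol in electronic energy above the minimum at the reactant end of the path at B3LYP-D3(BJ)/def2-SVP in the gas phase. The blind forecast of 27.0 kcal/mol for the barrier in electronic energy above the minimum at the reactant end of the path at B3LYP-D3(BJ)/def2-SVP in the gas phase came out 19.8 kcal/mol too high.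

Look again at C8-C4 and C3-O11. 100% into the stretch of the path in which the bonds change, the electronic energy at B3LYP-D3(BJ)/def2-SVP in the gas phase stands at 26.7 kcal/mol below the minimum at the reactant end of the path; C8-C4 is 2.43 Å long (bond order 0.07), C3-O11 is 2.38 Å long (0.02).

At 100% of that stretch the path is not yet at its end: the energy there lies 26.7 kcal/mol above the minimum at the product end of the path. The calculation gives a -53.4 kcal/mol reaction energy in electronic energy between the minima at the two ends of the path at B3LYP-D3(BJ)/def2-SVP in the gas phase.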